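Take the drawing and look at which groups sit on the reacting atoms: `C[N+:9]([BH-:6](C1CC1)C1CC1)=[CH2:1]>>C[N:9]([B:6](C1CC1)C1CC1)[CH3:1]`. As drawn, from left to right, this step is a hydride shift from boron to carbon in the Lewis adduct of a borane and an imine. The step starts from the Lewis adduct of the borane and the imine, and the B-N bond stays; the saddle point and the path are computed here for that adduct alone, in the gas phase. What sits on B6 in the reactant? It has four neighbours: two cyclopropyl groups, the hydrogen H6 and N9, and the drawing gives B6 a formal negative charge. Each cyclopropyl group is a ring of three carbons. And N9? It carries the formal positive charge, and its neighbours are a methyl group, B6 and C1. C1 is a methylene end with two hydrogens, joined to N9 by a double bond. What do you find on the product side? The molecule there is drawn with no formal charges. B6 has three neighbours: the two cyclopropyl groups and N9. N9 bears B6 and two methyl groups, and one of those methyl groups is C1, which now has three hydrogens, the former H6 among them. Which bonds differ between the two sides? H6 passes from B6 to C1: B6-H6 is lost and H6-C1 is the new bond. C1-N9 drops to a single bond. The two levels differ in how the energy is computed, not in the structures: the geometries are those of B3LYP-D3(BJ)/def2-SVP; by reaction energy is meant the difference between the reactant and the product, each at its lowest located minimum; the energies are electronic, in the gas phase. This step's reaction energy reads -30.8 kcal/mol at B3LYP-D3(BJ)/def2-SVP and -29.7 kcal/mol at B3LYP-D3(BJ)/def2-TZVP: the reaction energy shifts by +1.1 kcal/mol. In this class, with 90 steps counted, the shift has a median of +1.3 kcal/mol, eight of ten from +0.9 kcal/mol to +1.6 kcal/mol; among those counted, this step lies inside that span. For a further step of this class, the class's rule gives that step's reaction energy at B3LYP-D3(BJ)/def2-TZVP as the one at B3LYP-D3(BJ)/def2-SVP plus 1.3 kcal/mol, give or take 0.4 kcal/mol (how far that span reaches from its median); such a margin covers the move from one level to the other and says nothing of the error left at the second. Applied to this step, the rule turns -30.8 kcal/mol into -29.5 kcal/mol (plus 1.3 kcal/mol); the calculation at B3LYP-D3(BJ)/def2-TZVP has -29.7 kcal/mol, a gap of 0.2 kcal/mol, inside the margin.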